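Start with what sits on the reacting atoms. In `[O-:6][N+:9]#[C:5]C1CC1`, C5 carries a cyclopropyl ring, a ring of three carbons, and is triply bonded to N9; N9 in turn holds O6. This is a nitrile oxide, drawn with a formal plus charge on N9 and a formal minus charge on O6. In the other molecule, `O=C/[CH:8]=[CH:2]/Cl`, the two alkene carbons each carry one hydrogen and one group: C8 bears the formyl group and C2 bears the chlorine. As drawn, the formyl group and the chlorine stand trans across the double bond.

The whole change, with labels on the reacting atoms, is `C1CC1[C:5]#[N+:9][O-:6].O=C/[CH:8]=[CH:2]/Cl>>O=C[C@H:8]1[O:6][N:9]=[C:5](C2CC2)[C@@H:2]1Cl`. In this one step, C5-C2 forms and O6-C8 forms, so the carbon end of the nitrile oxide goes to the carbon with the chlorine and its oxygen end goes to the carbon with the formyl group. At the same atoms, C2-C8 drops to a single bond, and C5-N9 goes from a triple bond to a double bond as drawn. At the transition state, where the formyl group's C=O is s-cis to the reacting C2-C8 double bond, the reacting atoms form a ring of five atoms.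

The product, `O=C[C@H:8]1[O:6][N:9]=[C:5](C2CC2)[C@@H:2]1Cl`, is an isoxazoline. Its ring has five members, and going round it one meets C8, O6, N9, C5 and C2. N9 and C5 share the double bond of the ring. The cyclopropyl ring stays on C5, now a ring carbon. The chlorine stays on C2, which lies between C5 and C8. The formyl group stays on C8, right next to O6, so chlorine and formyl end up on neighbouring ring carbons. C2 and C8 each keep one hydrogen and are drawn as stereocentres.

For this reaction's class there is a card, counted over 40 reactions that we computed ourselves; as drawn, each is a 1,3-dipolar cycloaddition of a nitrile oxide to an alkene, and each has a path that joins its two ends; all of them pair a nitrile oxide with an (E)-1,2-disubstituted alkene, come from parent structures in which the group on the nitrile oxide's carbon and the (E) group on the beta carbon of the enal are varied, and have 9 to 11 non-hydrogen atoms in all. The level is ωB97M-V/def2-TZVP//B3LYP-D3(BJ)/def2-SVP in the gas phase, the energies are electronic, and a barrier counts from the separated molecules. On the card the middle eight tenths of the barriers run from 8.7 kcal/mol to 16.8 kcal/mol, around a median of 11.9 kcal/mol. The card's test on itself: each member is left out in turn and given the median of the others; the mean absolute error is 2.6 kcal/mol, and 45% of the estimates lie within two kcal/mol. For this reaction the estimate, the median of the other members, is 11.9 kcal/mol. Computed for this reaction itself, the barrier is 10.6 kcal/mol. Among the card's barriers this one lies inside the span that holds eight of ten. The estimate is 1.3 kcal/mol too high; this miss is smaller than the card's mean error, 2.6 kcal/mol. At the saddle point, for C5-C2 eight of ten of the card's reactions have 2.07 Å to 2.26 Å, the card estimates 2.17 Å, and the calculation gives 2.07 Å; for O6-C8 eight of ten of the card's reactions have 2.21 Å to 2.47 Å, the card estimates 2.35 Å, and the calculation gives 2.35 Å. As judged by how far its bonds have changed, the saddle point is early.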